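Start with the groups in `CC[N+:2](=[CH2:7])[C-:5](C#N)[C:3](C(C)C)=[O:9]>>CC[N:2]1[CH2:7][O:9][C:3](C(C)C)=[C:5]1C#N`. N2 carries an ethyl group and a formal positive charge, and C7, a methylene end, is double-bonded to it. C5, also bonded to N2, carries the cyano group and a formal negative charge. C3, next to C5, carries an isopropyl group and is double-bonded to O9.

The step drawn here, read from left to right, is a ring closure of an acyl azomethine ylide to a 4-oxazoline.

Which bonds have to change? C7-O9 forms, and the product holds a five-membered ring. Around the new bond, N2-C7 drops to a single bond, C3-O9 drops to a single bond, and C5-C3 rises to a double bond.

To follow these bonds along the path, note that by bond order is meant the Wiberg bond order in the IAO basis, by charge the IAO charge, at B3LYP-D3(BJ)/def2-SVP. How close do C7 and O9 stand at the saddle point? The optimised structure has a C7-O9 distance of 2.01 Å at the transition state, and the finished ring has a C7-O9 distance of 1.45 Å at the product end of the path.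

How far has the new bond come there? C7-O9 has made 35% of its change in bond order at the transition state, which corresponds to a bond order of 0.38 for C7-O9. Where on the path does that place the saddle point? The saddle point is early.

And the other three bonds? At this saddle point the calculation has a bond order of 1.34 for C5-C3 at the transition state, a bond order of 1.44 for N2-C7 and a bond order of 1.45 for C3-O9. Does anything lie between the two ends of the path? The path runs in one stage.

What happens to the charge at the two ends of the new bond? The calculation shows a charge of -0.19 e on C7 at the reactant end of the path beside a charge of -0.02 e on C7 at the transition state. The oxygen end has a charge of -0.47 e on O9 at the reactant end of the path beside a charge of -0.44 e on O9 at the transition state.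

How high is the climb, and where does the step end? For the energies, here the level is ωB97M-V/def2-TZVP//B3LYP-D3(BJ)/def2-SVP in the gas phase, energies are told in electronic energy and a barrier is measured from the minimum at the reactant end of the path, save where something else is named. The climb comes out as a barrier that comes to 6.3 kcal/mol in electronic energy above the minimum at the reactant end of the path at ωB97M-V/def2-TZVP//B3LYP-D3(BJ)/def2-SVP in the gas phase. The step closes with a reaction energy that comes to -10.2 kcal/mol in electronic energy between the minima at the two ends of the path at ωB97M-V/def2-TZVP//B3LYP-D3(BJ)/def2-SVP in the gas phase.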